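`Br/[CH:3]=[CH:2]/[CH:5]=[CH2:4].c1cc(C[CH:9]=[O:6])ccn1`

What is the barrier of this step, and how far does its value depend on the starting point of the count and on the level of theory?

Bromine sits on C3, at one end of the chain C3, C2, C5, C4, and the other end, C4, is a bare methylene end. The aldehyde carbon C9 carries the carbonyl oxygen O6 and, through a methylene group, a pyridine ring. The step as drawn is `Br/[CH:3]=[CH:2]/[CH:5]=[CH2:4].c1cc(C[CH:9]=[O:6])ccn1>>Br[C@H:3]1[CH:2]=[CH:5][CH2:4][C@@H:9](Cc2ccncc2)[O:6]1`. The step drawn here, read from left to right, is a hetero-Diels-Alder reaction of a diene with a heterodienophile. C4-C9 and C3-O6 form, and a six-membered ring closes. C5-C2 rises to a double bond. C4-C5, C2-C3 and C9-O6 each drop to a single bond. The transition state is endo, and its reacting atoms form a ring of six atoms.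

From the structures one would expect the carbonyl group to be a poor partner for this diene. The forecaster reasoned that the carbon-oxygen double bond is strong, and that the bromine should donate only weakly. The forecaster expected a barrier noticeably above that of an all-carbon cycloaddition of butadiene with a simple alkene because no Lewis acid would activate the carbonyl. The step should be clearly downhill because two pi bonds would be traded for two sigma bonds. The forecaster thought the loss of the strong carbonyl pi bond would take back some of that driving force, and that the bromine next to the ring oxygen would add some again.

Energies now need a convention: energies are given in electronic energy at ωB97M-V/def2-TZVP//B3LYP-D3(BJ)/def2-SVP in the gas phase and a barrier is counted from the separated molecules, unless something else is named. For this saddle point the calculation gives a 22.3 kcal/mol barrier at ωB97M-V/def2-TZVP//B3LYP-D3(BJ)/def2-SVP in the gas phase, in electronic energy, above the separated molecules. The blind forecast of 27.0 kcal/mol for the barrier in electronic energy above the separated molecules at ωB97M-V/def2-TZVP//B3LYP-D3(BJ)/def2-SVP in the gas phase lies 4.7 kcal/mol over the calculated value.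

The first choice is the zero of the count. The complex of the two partners offers a second one, and above it stands a 26.2 kcal/mol barrier at ωB97M-V/def2-TZVP//B3LYP-D3(BJ)/def2-SVP in the gas phase, in electronic energy, above the complex of the two partners. The two zeros also lie apart at the level of the geometries. Counted from the complex of the two partners the barrier in electronic energy at B3LYP-D3(BJ)/def2-SVP in the gas phase is 6.2 kcal/mol higher than counted from the separated molecules. One caution: in a basis of this size each partner borrows the other's basis functions once the two are close, which lowers the complex and the transition state by a few kcal/mol against the separated molecules (basis-set superposition).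

The second choice is the level of theory on one fixed set of geometries. With the saddle point and the minima on both sides kept as optimised at B3LYP-D3(BJ)/def2-SVP, the barrier in electronic energy above the separated molecules in the gas phase comes to 15.9 kcal/mol at B3LYP-D3(BJ)/def2-SVP, 27.6 kcal/mol at B3LYP/6-31G(d), 18.8 kcal/mol at M06-2X/6-31G(d), 17.2 kcal/mol at PBE0-D3(BJ)/def2-TZVP and 22.3 kcal/mol at ωB97M-V/def2-TZVP. Going from B3LYP-D3(BJ)/def2-SVP to B3LYP/6-31G(d)//B3LYP-D3(BJ)/def2-SVP, in electronic energy in the gas phase, raises the barrier, counted from the separated molecules, by 11.7 kcal/mol. Going from B3LYP-D3(BJ)/def2-SVP to M06-2X/6-31G(d)//B3LYP-D3(BJ)/def2-SVP, in electronic energy in the gas phase, raises the barrier, counted from the separated molecules, by 2.9 kcal/mol, and going from B3LYP-D3(BJ)/def2-SVP to PBE0-D3(BJ)/def2-TZVP//B3LYP-D3(BJ)/def2-SVP, in electronic energy in the gas phase, raises the barrier, counted from the separated molecules, by 1.3 kcal/mol.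

Last comes where the step leads. The path delivers a -24.2 kcal/mol reaction energy at ωB97M-V/def2-TZVP//B3LYP-D3(BJ)/def2-SVP in the gas phase, in electronic energy, between the minima at the two ends of the path. It also shows a -29.6 kcal/mol reaction energy at ωB97M-V/def2-TZVP//B3LYP-D3(BJ)/def2-SVP in the gas phase, in electronic energy, between the separate, relaxed molecules of the two sides. The geometry's own level gives a -24.0 kcal/mol reaction energy at B3LYP-D3(BJ)/def2-SVP in the gas phase, in electronic energy, between the minima at the two ends of the path. The blind forecast of -18.0 kcal/mol for the reaction energy in electronic energy between the separate, relaxed molecules of the two sides at ωB97M-V/def2-TZVP//B3LYP-D3(BJ)/def2-SVP in the gas phase lies 11.6 kcal/mol over the calculated value.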